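`O=C1CC[N+:4](=[CH2:6])[N-:7]1.C/[N:8]=[CH:3]/CC(F)(F)F`

The ring of atoms in which the bonds change has five members at the saddle point of this step, N4, C6, C3, N8 and N7, and the step as drawn is `O=C1CC[N+:4](=[CH2:6])[N-:7]1.C/[N:8]=[CH:3]/CC(F)(F)F>>C[N:8]1[N:7]2C(=O)CC[N:4]2[CH2:6][C@H:3]1CC(F)(F)F`. Start with the left side. In `[CH2:6]=[N+:4]1CCC(=O)[N-:7]1`, N4 carries the positive charge and a double bond to the methylene carbon C6, and N7 carries the negative charge; N4 and N7 are neighbours in a ring of five atoms that also holds the carbonyl carbon. In `C/[N:8]=[CH:3]/CC(F)(F)F`, C3 and N8 share a double bond, N8 bears a methyl group, and C3 bears a methylene group that carries the trifluoromethyl group. On the way to `C[N:8]1[C@H:3](CC(F)(F)F)[CH2:6][N:4]2CCC(=O)[N:7]21`, C6-C3 forms and N7-N8 forms. C6-N4 drops to a single bond, and C3-N8 drops to a single bond. The step drawn here, read from left to right, is a 1,3-dipolar cycloaddition of an azomethine imine to an imine. This way round is one of two ways in which these two partners could add; calculation alone does not settle which way such partners take in an experiment.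

Two questions are open. How high does the saddle point lie above the separated molecules, and what is the reaction energy? And how far does each number differ from one level of theory to the next?

The saddle point and the minima on both sides were optimised at B3LYP-D3(BJ)/def2-SVP, and every other level in this discussion is a single point on those geometries. Here the level is B3LYP-D3(BJ)/def2-SVP in the gas phase, energies are told in electronic energy and a barrier is measured from the separated molecules, save where something else is named. The level of the geometry gives a barrier of 11.2 kcal/mol in electronic energy above the separated molecules at B3LYP-D3(BJ)/def2-SVP in the gas phase. For the two sides of the step, the calculation has a reaction energy that comes to -16.7 kcal/mol in electronic energy between the separate, relaxed molecules of the two sides at B3LYP-D3(BJ)/def2-SVP in the gas phase.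

Take the basis set next. B3LYP-D3(BJ)/def2-TZVP keeps the functional of the geometry's level and takes another basis set. These single points yield a barrier of 18.9 kcal/mol in electronic energy above the separated molecules at B3LYP-D3(BJ)/def2-TZVP//B3LYP-D3(BJ)/def2-SVP in the gas phase. Set against B3LYP-D3(BJ)/def2-SVP, B3LYP-D3(BJ)/def2-TZVP//B3LYP-D3(BJ)/def2-SVP raises the barrier, counted from the separated molecules, by 7.7 kcal/mol; both barriers are in electronic energy in the gas phase. Between reactants and product there stands a reaction energy that comes to -7.2 kcal/mol in electronic energy between the separate, relaxed molecules of the two sides at B3LYP-D3(BJ)/def2-TZVP//B3LYP-D3(BJ)/def2-SVP in the gas phase.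

What happens with a second functional on that basis set? The single points at M06-2X/def2-TZVP come to a barrier of 19.9 kcal/mol in electronic energy above the separated molecules at M06-2X/def2-TZVP//B3LYP-D3(BJ)/def2-SVP in the gas phase. Set against B3LYP-D3(BJ)/def2-SVP, M06-2X/def2-TZVP//B3LYP-D3(BJ)/def2-SVP raises the barrier, counted from the separated molecules, by 8.7 kcal/mol; both barriers are in electronic energy in the gas phase. The two sides of the step are separated by a reaction energy that comes to -16.0 kcal/mol in electronic energy between the separate, relaxed molecules of the two sides at M06-2X/def2-TZVP//B3LYP-D3(BJ)/def2-SVP in the gas phase.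

A third functional goes back to the basis set of the geometry's level, and its single points give a barrier of 9.5 kcal/mol in electronic energy above the separated molecules at PBE0-D3(BJ)/def2-SVP//B3LYP-D3(BJ)/def2-SVP in the gas phase. Set against B3LYP-D3(BJ)/def2-SVP, PBE0-D3(BJ)/def2-SVP//B3LYP-D3(BJ)/def2-SVP lowers the barrier, counted from the separated molecules, by 1.7 kcal/mol; both barriers are in electronic energy in the gas phase. For reactants and product, the last of these levels has a reaction energy that comes to -25.4 kcal/mol in electronic energy between the separate, relaxed molecules of the two sides at PBE0-D3(BJ)/def2-SVP//B3LYP-D3(BJ)/def2-SVP in the gas phase.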